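`C[C@@H:2]1[CH:1]=[CH:6][S:9]1>>C/[CH:2]=[CH:1]/[CH:6]=[S:9]`

`Fc1ccc([C@H:2]2[CH:1]=[CH:6][S:9]2)cc1>>Fc1ccc(/[CH:2]=[CH:1]/[CH:6]=[S:9])cc1`

Each of the two reactions drawn here, read from left to right, is a four-electron ring opening of a 2H-thiete.

Same in both: the reactant is a four-membered ring of one sulfur and three carbons, with one carbon-carbon double bond inside it. Going round the ring by label: S9 is joined to C6, C6-C1 is the ring double bond, C1 is joined to C2, and C2 closes back onto S9. C2 is the saturated ring carbon, carrying one hydrogen and the group that differs.

One bond breaks in each reaction, S9-C2, and the ring opens there. No new bond forms between atoms that started apart. In the drawings, C1-C2 rises to a double bond, S9-C6 rises to a double bond, and C6-C1 drops to a single bond.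

The changed group is methyl in the methyl member and a phenyl ring with a fluorine in the 4-fluorophenyl member. It sits directly on C2, an atom that loses a bond. In the 4-fluorophenyl member the phenyl ring is attached to C2 through one ring carbon, and the fluorine stands on the ring carbon opposite, further off from the reacting atoms.

Each product is an open-chain thioaldehyde with S9 at one end of the chain and the group on C2 at the other; the C1-C2 double bond is drawn trans.

Gaps of 1.0 kcal/mol or less are left uncalled; every barrier below is an electronic energy in the gas phase; both levels are asked on one set of geometries, optimised at B3LYP-D3(BJ)/def2-SVP; either member's barrier starts from the reactant at its lowest located minimum.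

For the methyl member the barrier at B3LYP-D3(BJ)/def2-SVP is 20.8 kcal/mol, for the 4-fluorophenyl member it is 14.0 kcal/mol: the 4-fluorophenyl member has the lower one, by 6.8 kcal/mol.

The methyl member comes to a barrier of 20.6 kcal/mol at B3LYP-D3(BJ)/def2-TZVP, the 4-fluorophenyl member to one of 13.7 kcal/mol: the 4-fluorophenyl member has the lower one, by 6.9 kcal/mol.

Set against B3LYP-D3(BJ)/def2-SVP, B3LYP-D3(BJ)/def2-TZVP moves the methyl member's barrier by -0.2 kcal/mol and the 4-fluorophenyl member's by -0.3 kcal/mol; taken as the 4-fluorophenyl member's barrier less the methyl member's, the gap is -6.8 kcal/mol at B3LYP-D3(BJ)/def2-SVP and -6.9 kcal/mol at B3LYP-D3(BJ)/def2-TZVP, a move of 0.1 kcal/mol.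

Over 54 counted pairs, made of 45 reactions of this class, a gap moves by 0.3 kcal/mol in the median where a barrier moves by 0.3 kcal/mol (sizes alone), and by 0.6 kcal/mol or less in eight pairs of ten; counted over the 37 pairs whose gap is called at B3LYP-D3(BJ)/def2-SVP: the same order at B3LYP-D3(BJ)/def2-TZVP in 34, the other order in none, too close to call in 3; this pair is among those counted.

Should a further pair of this class come up, what the gap is at B3LYP-D3(BJ)/def2-SVP serves as the estimate at B3LYP-D3(BJ)/def2-TZVP, and 0.6 kcal/mol is what eight of ten keep within; a single barrier moves no further here than a gap: 0.3 kcal/mol in the median against 0.3 kcal/mol; none of these numbers says how accurate either level is.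

This pair's gap moves by 0.1 kcal/mol, within the 0.6 kcal/mol that eight of ten keep; and the order stands: the lower barrier is the 4-fluorophenyl member's at B3LYP-D3(BJ)/def2-SVP and at B3LYP-D3(BJ)/def2-TZVP.

How often such an estimate holds was counted on some computed cases of the class; for further cases it may hold less often.

Outside that comparison, on the same geometries, the more reliable ωB97M-V/def2-TZVP gives barriers of 26.5 kcal/mol for the methyl member and 21.6 kcal/mol for the 4-fluorophenyl member.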